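`C/C=C(\N)[CH2:8][NH:5][CH:4](C)[CH3:7]`

What sits on the reacting atoms? N5 is a secondary amine nitrogen between C4 and C8. C4 carries two methyl groups, and C7 is one of them, with H7 on it. C8 is a methylene carbon bearing H8, and next to it stands a carbon of a double bond that also carries an amino group. The reaction as drawn is `C/C=C(\N)[CH2:8][NH:5][CH:4](C)[CH3:7]>>C[CH:4]=[CH2:7].[H]/[N:5]=[CH:8]\C(N)=C\C.[H][H]`. H8-H7 forms, while C7-H7, C4-N5 and C8-H8 break. C4-C7 rises to a double bond, and C8-N5 rises to a double bond. At the transition state the reacting atoms form a ring of six atoms.

From these structures one would expect a costly step. The forecaster reasoned that two carbon-hydrogen bonds would have to weaken before the new bond between H8 and H7 could give anything back. The forecaster expected a late transition state with the hydrogens nearly joined. The plain methyl bond C7-H7 would have to stretch to bring H7 within reach of H8. The forecaster concluded that C7-H7 would change before H8-H7. It pictured a path in two stages through a single transition state. The hydrogen molecule should finish forming first and C4-N5 should separate afterward.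

Numbers first need their terms: energies are given in electronic energy at B3LYP-D3(BJ)/def2-SVP in the gas phase, unless something else is named, and a barrier is counted from the minimum at the reactant end of the path. For the bonds, the bond orders are of Wiberg's kind, in the IAO basis. Where do C4-N5 and H8-H7 stand near the start? At 2% of the stretch of the path in which the bonds change the electronic energy at B3LYP-D3(BJ)/def2-SVP in the gas phase is 35.1 kcal/mol above the minimum at the reactant end of the path, with H8-H7 at 1.59 Å (bond order 0.02), C7-H7 at 1.11 Å (0.93), C4-N5 at 1.85 Å (0.87), C8-H8 at 1.11 Å (0.90).

Where does the transition state lie? The transition state lies at 53% of the stretch of the path in which the bonds change. The blind forecast that the transition state would be late holds: judged by how far the bond changes have come, the transition state is late. How far has H8-H7 come at that point, and what of the three bonds that break? At 53% of the stretch of the path in which the bonds change the electronic energy at B3LYP-D3(BJ)/def2-SVP in the gas phase is 80.6 kcal/mol above the minimum at the reactant end of the path, with H8-H7 at 0.91 Å (bond order 0.57), C7-H7 at 1.51 Å (0.35), C4-N5 at 2.13 Å (0.37), C8-H8 at 1.65 Å (0.26). The point at 53% of that stretch is not the path's end: its energy stands 33.5 kcal/mol above the minimum at the product end of the path. The calculation gives a reaction energy of 47.1 kcal/mol in electronic energy between the minima at the two ends of the path at B3LYP-D3(BJ)/def2-SVP in the gas phase.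

How high is the step? The path carries a barrier of 80.6 kcal/mol in electronic energy above the minimum at the reactant end of the path at B3LYP-D3(BJ)/def2-SVP in the gas phase. Beside it stands a barrier of 89.0 kcal/mol in electronic energy above the minimum at the reactant end of the path at ωB97M-V/def2-TZVP//B3LYP-D3(BJ)/def2-SVP in the gas phase. The blind forecast of 70.0 kcal/mol for the barrier in electronic energy above the minimum at the reactant end of the path at B3LYP-D3(BJ)/def2-SVP in the gas phase was 10.6 kcal/mol too low.

How do C7-H7 and C4-N5 compare at the transition state? C7-H7 and C4-N5 are about equally far along at the transition state. And where do C7-H7 and H8-H7 each reach their midpoint? C7-H7 is half changed at 46% of the stretch of the path in which the bonds change, and H8-H7 is half changed at 49% of that stretch. The blind forecast that C7-H7 would change before H8-H7 along the path stays open: the calculation does not settle it. How many stages does the path have? The forecast that the path would run in two stages does not hold: the path has a single stage.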